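`CO[C:1]1=[CH:3][CH2:5][S:4](=O)(=O)[CH2:6][CH:9]=[CH:2]1>>CO/[C:1]([CH:3]=[CH2:5])=[CH:2]/[CH:9]=[CH2:6].O=[S:4]=O`

`N#Cc1cccc([C:1]2=[CH:3][CH2:5][S:4](=O)(=O)[CH2:6][CH:9]=[CH:2]2)c1>>N#Cc1cccc(/[C:1]([CH:3]=[CH2:5])=[CH:2]/[CH:9]=[CH2:6])c1.O=[S:4]=O`

One class holds both reactions shown: taken from left to right as drawn, either one is a cheletropic loss of sulfur dioxide from a 2,7-dihydrothiepine 1,1-dioxide to a hexa-1,3,5-triene whose middle double bond is cis along the chain.

Both reactions have one molecule on the left-hand side and two on the right-hand side, and their reacting atoms carry the same labels. The molecule on the left is a seven-membered ring that contains one sulfur atom bearing two oxygen atoms. By its labels the ring runs S4, C5, C3, C1, C2, C9, C6 and back to S4, with double bonds at C3-C1 and C2-C9. The right-hand side holds sulfur dioxide, made up of S4 and its two oxygen atoms, and an open chain of six carbon atoms in the sequence C5, C3, C1, C2, C9, C6. Two bonds break: C5-S4 and C6-S4. C3-C1 drops to a single bond, and C2-C9 drops to a single bond. C5-C3, C1-C2 and C9-C6 each rises to a double bond. The one group that is changed stands on C1 on both sides: a methoxy group, bound through its oxygen atom, in the methoxy member, and a 3-cyanophenyl group, bound through a ring carbon, in the 3-cyanophenyl member. C1 is thus itself an atom whose bonds change. The bonds to S4 lie further off: C3 stands between C1 and C5, and C2 and C9 stand between C1 and C6.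

A difference of 1.0 kcal/mol or less is too close to call; above that, the lower reaction energy is the more negative or less positive one; structures are not part of the comparison: reactants and products are those of B3LYP-D3(BJ)/def2-SVP, and so are the harmonic frequencies; one definition serves both members: right-hand side less left-hand side, taken between the separate, relaxed molecules of the two sides; the four reaction energies are computed at B3LYP-D3(BJ)/def2-SVP for the gas phase; in the free energies the temperature is 298.15 K and each molecule is an ideal gas at 1 atm; two product molecules have more free motion than the one reactant had, and only the free energy counts that gain of entropy. The methoxy member has a reaction energy of 11.7 kcal/mol in electronic energy, the 3-cyanophenyl member one of 13.1 kcal/mol: the methoxy member is lower in reaction energy by 1.4 kcal/mol. The methoxy member's reaction energy in free energy amounts to -6.2 kcal/mol, the 3-cyanophenyl member's to -4.8 kcal/mol; the methoxy member's reaction energy is the lower of the two, by 1.4 kcal/mol. The difference, the 3-cyanophenyl member's reaction energy less the methoxy member's, is what a formal exchange would cost or give: the 3-cyanophenyl member's reaction forwards together with the methoxy member's backwards. Between electronic energy and free energy the shifts in reaction energy are -17.9 kcal/mol for the methoxy member, -17.9 kcal/mol for the 3-cyanophenyl member; the difference is +1.4 kcal/mol both times: unchanged to the tenth. Within the class (128 counted pairs from 92 reactions), by size, reaction energies shift by 17.9 kcal/mol in the median and differences change by 0.3 kcal/mol; eight in ten differences change by no more than 0.7 kcal/mol; 82 pairs can be ranked in electronic energy, and in free energy the ranking is unchanged in 75, reversed in none and lost, as too close, in 7; this pair was itself counted for the class. Given a further pair from this class, the difference in electronic energy is kept as the estimate in free energy, with 0.7 kcal/mol either way covering eight cases out of ten; the lower member stays the lower in 75 of 82 pairs that can be ranked; a difference changes by 0.3 kcal/mol in the median, a reaction energy on its own shifts by 17.9 kcal/mol: at least twice as much; what is measured is the change of the kind of energy, not the error of the harmonic treatment. The rule holds exactly here: the difference is the same to the tenth at both settings; and the methoxy member keeps the lower reaction energy from electronic energy to free energy.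

How often such an estimate holds was counted on some computed cases of the class; for further cases it may hold less often.

With the geometries unchanged, a better level, ωB97M-V/def2-TZVP, gives electronic reaction energies of +20.5 kcal/mol for the methoxy member and +21.0 kcal/mol for the 3-cyanophenyl member. In free energy that makes +2.6 kcal/mol for the methoxy member and +3.1 kcal/mol for the 3-cyanophenyl member, which is uphill, not downhill.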